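Problem. Take the fragmentation `N[CH:6](/[C:8](O)=[C:3](/O)[CH3:1])[CH2:2]O>>N/[CH:6]=[C:8](\O)[C:3](O)=[CH2:1].O[CH3:2]`, in which one molecule splits into a dienol amine and methanol. How high is the barrier, and where does the transition state stand between the two sides? On the convention: energies are given in electronic energy at B3LYP-D3/TZVP in the gas phase, unless something else is named, and a barrier is counted from the reactant as the data set optimised it on its own. The RGD1 data set reports no path followed from this saddle point at a DFT level; it assigned the saddle point to this reaction with a trained classifier; the energies, at B3LYP-D3/TZVP, are the set's own, and the bond orders and charges are ours, at B3LYP-D3(BJ)/def2-SVP on the set's geometries.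

Solution. Read the drawn structures side by side. In the reactant, C6 carries the amino group, the hydroxymethyl carbon C2 and the enediol carbon C8. C8 is doubly bonded to C3, and C3 carries the methyl carbon C1 with H1 on it. In the products, C2 has the former H1 and belongs to methanol. Three bonds are made or lost: C6-C2 breaks, C1-H1 breaks and C2-H1 forms. The double bonds are redrawn as well: C1-C3 rises to a double bond, C8-C3 drops to a single bond and C6-C8 rises to a double bond. Counting C2, C6, C8, C3, C1 and H1 gives a ring of six reacting atoms at the saddle point.

What does that ring look like at the saddle point? The calculation gives 1.64 Å for C2-H1 and 1.24 Å for C1-H1 and 2.69 Å for C6-C2 at the transition state. Between which two carbons does H1 sit closer? Here C1-H1 at the transition state, 1.24 Å, is shorter than C2-H1, 1.64 Å.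

How far has each bond changed? For what follows, charges are IAO charges and bond orders are Wiberg bond orders in the IAO basis, at B3LYP-D3(BJ)/def2-SVP on the data set's geometries. For the carbon-carbon bond, C6-C2 has made 75% of its change in bond order at the transition state. For the two bonds to hydrogen, C1-H1 has made 33% of its change in bond order, and C2-H1 has made 32% of its change in bond order. Comparing the two breaking bonds, the bond order of C1-H1 at the transition state, 0.63, is larger than that of C6-C2, 0.24. As for the evenness of the changes, the calculation gives a synchronicity of 0.69 at the transition state.

Does the carbon skeleton show the shift of the double bonds? The calculation finds a C1-C3 bond order of 1.21 at the transition state, a C8-C3 bond order of 1.32 and a C6-C8 bond order of 1.40.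

Where does that place the saddle point overall? The calculation finds that on average the three forming and breaking bonds stand at 47% of their change in bond order, and the transition state is central.

Now the energies. What does it cost to reach this ring? The calculation gives a barrier in electronic energy at B3LYP-D3/TZVP in the gas phase (above the reactant as the data set optimised it on its own) that comes to 62.8 kcal/mol. How do the two sides compare? The calculation gives a 16.2 kcal/mol reaction energy in electronic energy at B3LYP-D3/TZVP in the gas phase (between the molecules of the two sides, each as the data set optimised it on its own). For the way back, from the dienol amine and methanol, it gives a reverse barrier of 46.6 kcal/mol in electronic energy at B3LYP-D3/TZVP in the gas phase (above the separate products, each as the data set optimised it on its own).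

Answer: a barrier of 62.8 kcal/mol in electronic energy at B3LYP-D3/TZVP in the gas phase (above the reactant as the data set optimised it on its own); a central transition state.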